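`N/[N:9]=[C:8](\O)[NH:7][CH:4]=O`

C4-N9 forms and N7-C4 breaks in the reaction `N/[N:9]=[C:8](\O)[NH:7][CH:4]=O>>[H]/[N:7]=[C:8](\O)[N:9](N)[CH:4]=O`. The steps of one class all share one pattern of changing bonds between the same elements; in this step a carbon-nitrogen bond forms, a carbon-nitrogen bond breaks, a carbon-nitrogen single bond becomes a double bond and a carbon-nitrogen double bond becomes a single bond; the members are steps that start from one molecule, taken from a public data set and computed anew. Of a structure only the changing bonds, and which of them have an atom in common, decide on membership; 9 non-hydrogen atoms is the largest member's size. The reactant is an open chain of seven non-hydrogen atoms with C8 at its centre, and it carries no formal charge. C8 carries a hydroxy group, a single bond to N7 and a double bond to N9. N9 bears an amino group as its only substituent. N7 bears one hydrogen and a formyl group, whose carbon is C4; C4 carries one hydrogen and a double-bonded oxygen. N7 and N9 are both attached to C8, so C4 lies three bonds from N9 along the chain. At the saddle point the reacting atoms C4, N7, C8 and N9 form a ring of four atoms. In the product, the new bond C4-N9 gives N9 a formyl group beside its amino group, and N7 bears only its hydrogen and C8. N7-C8 rises to a double bond and C8-N9 drops to a single bond. In this class one molecule passes through the saddle point; its barriers here are measured from the minimum at the reactant end of the path, at B3LYP-D3(BJ)/def2-SVP, gas phase, on that level's own geometries and harmonic frequencies. A barrier with zero-point energy is the electronic barrier plus the change in the energy that vibrations retain at absolute zero. This step has an electronic barrier of 49.6 kcal/mol; with zero-point energy it stands at 47.8 kcal/mol: a correction of -1.8 kcal/mol. 76 of this class's steps give a median correction of -2.2 kcal/mol; their middle four fifths span -3.1 kcal/mol to -1.5 kcal/mol; the step told here lies inside that range. For a further step of the class: its electronic barrier less 2.2 kcal/mol, margin 0.9 kcal/mol: enough in at least four of five counted steps. On this step the rule predicts 47.4 kcal/mol, the calculation finds 47.8 kcal/mol, 0.4 kcal/mol away, inside the margin.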